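A: Here is the step: `[RhH:4]<-1(<-[C-]#[O+])(<-[P](C)(c2ccccc2)C)(<-[CH2:1]=[CH:2]1CONC([C@H](C)N1C(S/C(=C\CCCC)C1=O)=O)=O)<-[C-]#[O+]>>[Rh:4](<-[C-]#[O+])(<-[C-]#[O+])(<-[P](c1ccccc1)(C)C)[C@H:2](CONC(=O)[C@@H](N1C(/C(=C/CCCC)SC1=O)=O)C)[CH3:1]`. From the far end of the substrate, a butyl chain leads to an alkene carbon, and that alkene hangs outside a five-membered ring holding a sulfur, a nitrogen and a pair of carbonyl groups.

B: The neural network potential OrbMol v2 yielded both geometries and energies. Keep walking toward the metal.

A: The ring nitrogen sits on a carbon bearing a methyl group. That carbon leads to an amide carbonyl, whose nitrogen carries an oxygen. The oxygen leads through a methylene group to C2, and C2 is double-bonded to the terminal carbon C1. This pair sits side-on at Rh4, which also holds H4.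

B: And the other groups on the metal?

A: In the starting complex Rh4 carries dimethylphenylphosphine and two carbon monoxide ligands.

B: Which atoms move?

A: In the drawing C1-H4 forms while Rh4-H4 and Rh4-C1 break. The change drawn is an insertion of an alkene into a rhodium-hydrogen bond that gives the branched alkyl. In the end drawing, Rh4 sits on C2, and C1 has become a methyl group.

B: How does the alkene sit at the outset?

A: The alkene starts turned across the bond from Rh4 to H4 and must line up on the way.

B: How far has the hydrogen travelled at the transition state?

A: Before the step Rh4-H4 is 1.57 Å, at the saddle point 1.63 Å. C1-H4 passes from 1.61 Å in the transition structure to 1.09 Å after the step.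

B: And how do the carbons stand at that point?

A: Rh4-C1 measures 2.28 Å at the transition state, and Rh4-C2 is 2.17 Å at the saddle. C2-C1 is 1.39 Å before the step, 1.41 Å in the transition state and 1.53 Å after the step.

B: What angles frame the moving hydrogen?

A: At the saddle point the angle C2-Rh4-H4 comes to 79°, and the angle Rh4-H4-C1 measures 89° at the transition state.

B: How were the energies corrected?

A: OrbMol v2 aims to copy ωB97M-V/def2-TZVPD, and a small network trained at this level on similar steps corrected its electronic energies. The electronic energies contain no zero-point energy, while a hydrogen moves in this step.

B: What is the barrier?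

A: Gas-phase electronic energy is meant, measured from the first minimum. The path crosses a saddle point 14.5 kcal/mol above the start. The barrier belongs to one starting conformer.

B: Where does the path end?

A: Counted from the start, the final form is 5.7 kcal/mol lower, and that form sits behind a barrier of 20.2 kcal/mol for the way back.

B: What stays outside the calculation?

A: Forms with the ligands rearranged were not computed. The other steps of the cycle were left out.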